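I start with what the forecaster could see: the two structures, the bonds that change, the level and the medium. It saw no number of the calculation. I take up the step from the same place. The step as drawn is `C[C:9](C)=[N+:1]=[N-:3].C[C:5]#[C:7]c1ccccn1>>C[C:9]1(C)[N:1]=[N:3][C:7](c2ccccn2)=[C:5]1C`. As drawn, from left to right, this step is a 1,3-dipolar cycloaddition of a diazo compound to an alkyne. Partner A is `C[C:9](C)=[N+:1]=[N-:3]`, which bears N1, N3 and C9, and partner B is `C[C:5]#[C:7]c1ccccn1`, which bears C5 and C7.

I read the structures. C9 carries two methyl groups and stands at one end of a chain of three atoms, with N3 at the other end. C7 bears the pyridine ring and C5 bears a methyl group. Two bonds form, C9-C5 and N3-C7. They close a ring of five atoms: C9, N1, N3, C7 and C5. C9-N1 drops to a single bond. In the product C5 and C7 share a double bond.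

Now I follow how the forecaster reasoned. The forecaster reasoned that the two methyl groups on C9 should raise the filled frontier orbital of the dipole. It expected electron density to flow from C9 into the alkyne. It reasoned that the pyridine ring on C7 should polarize the triple bond. The accepting orbital should then be concentrated on C5. It expected N3 to trail C9 in bond formation. The forecaster expected C9-C5 to be markedly shorter than N3-C7 at the transition state. It reasoned that an electron-rich dipole and an activated alkyne should give a barrier lower than that of an unactivated alkyne. The forecaster argued that the stiff linear alkyne should keep the barrier from being very low. It expected both forming bonds to be still long and the alkyne only slightly bent, and it concluded that the transition state should be early.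

Now I go to the calculation. At its saddle point the reacting atoms form a ring of five atoms. This structure carries a single imaginary frequency of 407i cm-1. I take the carbon-carbon bond now. The optimised structure has C9-C5 measuring 2.24 Å at the transition state. The forecast of 2.25 Å for C9-C5 proved 0.01 Å too long, which counts as a hit. The carbon-nitrogen bond comes next. There the structure shows N3-C7 measuring 2.40 Å. The forecast of 2.65 Å for N3-C7 proved 0.25 Å too long. For scale, the path ends with C9-C5 measuring 1.51 Å at the product end of the path and N3-C7 measuring 1.44 Å.

Lengths are one measure and bond orders another. Bond orders are Wiberg bond orders in the IAO basis and charges are IAO charges, at B3LYP-D3(BJ)/def2-SVP. How far have the bonds come? At the saddle point I find a bond order of 0.30 for C9-C5 at the transition state and a bond order of 0.20 for N3-C7. C9-C5 has made 30% of its change in bond order, and N3-C7 has made 18% of its change in bond order. The two forming bonds have made 24% of their change in bond order on average. The blind forecast that the transition state would be early holds: the saddle point is early.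

Now the energy of the step. Unless something else is named, barriers are counted from the complex of the two partners and given in free energy (low modes after Grimme, 1 M), in the gas phase, at ωB97M-V/def2-TZVP//B3LYP-D3(BJ)/def2-SVP. I split the climb into its parts: the 14.7 kcal/mol of electronic energy to distort partner A, the 11.4 kcal/mol of electronic energy to distort partner B and the electronic interaction energy of -15.1 kcal/mol between them add up to the barrier of 11.0 kcal/mol in electronic energy above the separated molecules at B3LYP-D3(BJ)/def2-SVP in the gas phase. Back to free energy. Over the whole step the calculation puts a reaction energy that comes to -51.1 kcal/mol between the minima at the two ends of the path, in free energy (low modes after Grimme, 1 M) at ωB97M-V/def2-TZVP//B3LYP-D3(BJ)/def2-SVP in the gas phase. The climb itself comes last. The calculation gives a 20.4 kcal/mol barrier above the complex of the two partners, in free energy (low modes after Grimme, 1 M) at ωB97M-V/def2-TZVP//B3LYP-D3(BJ)/def2-SVP in the gas phase. The blind forecast of 22.0 kcal/mol for the barrier in free energy (low modes after Grimme, 1 M) above the complex of the two partners at ωB97M-V/def2-TZVP//B3LYP-D3(BJ)/def2-SVP in the gas phase proved 1.6 kcal/mol too high, which counts as a hit.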